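`C/[C:3](N)=[C:4](/N)[CH:8]=[C:2](N)N`

Which of the bonds among C2, C3, C4 and C8 have to be made and broken in `C/[C:3](N)=[C:4](/N)[CH:8]=[C:2](N)N>>C[C:3]1(N)[C:2](N)(N)[CH:8]=[C:4]1N`? The bonds that change in this step: a carbon-carbon bond forms, a carbon-carbon single bond becomes a double bond and two carbon-carbon double bonds become single bonds; the members of its class, steps that start from one molecule, drawn from a public data set and recomputed here, share this pattern. For the class it counts which bonds change and which of them share an atom, nothing else in the molecule; no member has more than 10 non-hydrogen atoms.

What is the starting molecule? It is an open-chain diene: C4-C3 and C2-C8 are drawn as double bonds, and C4-C8 is the single bond between them. C3, at one end of the diene, bears a methyl group and an amino group. C4 bears an amino group, C8 a hydrogen, and C2, at the other end, two amino groups. The double bond C4-C3 is drawn with its geometry fixed: the methyl group on C3 stands trans to the amino group on C4.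

Which atoms join, and what becomes of the other bonds? The two ends of the diene meet: C2-C3 forms. C4-C3 drops to a single bond, C2-C8 drops to a single bond, and C4-C8 rises to a double bond.

What is new in the product? It holds a cyclobutene ring of four carbon atoms. C3, with its methyl and amino groups, and C2, with its two amino groups, are the ring's two saturated carbons, and C3 is a stereocentre drawn with no configuration.

Barriers from the minimum at the reactant end of the path, in electronic energy, in the gas phase, on geometries optimised at B3LYP-D3(BJ)/def2-SVP.

This step's barrier is 42.6 kcal/mol at M06-2X/def2-TZVP and 41.3 kcal/mol at ωB97M-V/def2-TZVP: it moves by -1.3 kcal/mol. Over 388 steps of the class, computed alike, that change has a median of -1.5 kcal/mol; its middle eight tenths run from -1.9 kcal/mol to -1.1 kcal/mol: this step lies inside that span. For a next step of this class computed alike, add the class's median to its barrier at M06-2X/def2-TZVP and allow 0.4 kcal/mol either way for the barrier at ωB97M-V/def2-TZVP: of the steps counted, eight of ten or more bear that out. If nothing is added, this step's barrier at M06-2X/def2-TZVP is 1.3 kcal/mol off the one at ωB97M-V/def2-TZVP; with the median added the sum reads 41.1 kcal/mol and misses by 0.2 kcal/mol: within the allowance. This step is one of the 388 steps counted.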